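Which groups sit on or next to the reacting atoms of `Fc1cc(F)cc([C:4](=[CH2:3])/[CH:6]=[CH:2]\[CH3:1])c1>>Fc1cc(F)cc(/[C:4]([CH3:3])=[CH:6]/[CH:2]=[CH2:1])c1`? C4 bears an aryl group, a phenyl ring with two fluorine atoms, each meta to C4. C4 also holds the methylene end C3 by a double bond and is joined to C6 by a single bond. C6 and C2 carry one hydrogen each and share a double bond, across which C4 and C1 stand cis. C1 is a methyl group on C2, and H1 is one of its three hydrogens.

The step drawn here, read from left to right, is a [1,5]-sigmatropic hydrogen shift.

What kind of molecule is the reactant? The reactant `[CH2:3]=[C:4](/[CH:6]=[CH:2]\[CH3:1])c1cc(F)cc(F)c1` is a diene with an open chain of five carbons: C3, C4, C6, C2 and C1. The chain has a methylene end at C3 and a methyl end at C1. Both fluorine atoms stand on the ring, and the chain atoms C1, C2, C3 and C6 bear only hydrogen and carbon.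

Which bonds change? H1-C1 breaks and H1-C3 forms, so H1 passes from one end of the chain to the other. C4-C3 drops to a single bond, and so does C2-C6. C1-C2 rises to a double bond, and C6-C4 rises to a double bond. The bonds of the aryl ring stay as drawn.

What is new in the product? In `[CH2:1]=[CH:2]/[CH:6]=[C:4](\[CH3:3])c1cc(F)cc(F)c1`, C1 is a methylene end and C3 is a methyl group on C4. Across the new double bond C6-C4, C3 and C2 stand cis.

Electronic energies in the gas phase, barriers from the reactant at its lowest located minimum; both levels on geometries from B3LYP-D3(BJ)/def2-SVP.

36.3 kcal/mol at M06-2X/def2-TZVP, 36.8 kcal/mol at ωB97M-V/def2-TZVP: this step's barrier moves by +0.5 kcal/mol between the two. Of its class 502 steps are computed alike: for them that move has a median of +0.2 kcal/mol, and eight of ten lie between -0.4 kcal/mol and +1.0 kcal/mol: this step lies inside that span. The class's median move, +0.2 kcal/mol, is small: what counts on a next step of this class computed alike is the allowance: the barrier at M06-2X/def2-TZVP with the median added came within 0.8 kcal/mol of the barrier at ωB97M-V/def2-TZVP in eight of ten or more of these steps. For this step too the sum came within the allowance: 36.5 kcal/mol, 0.3 kcal/mol from its barrier at ωB97M-V/def2-TZVP.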